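Student: How high is the barrier for this addition, and what margin belongs on a further step of its class?

Tutor: Start from what the drawing shows: `CCOC(=O)C(C)(C)[C:2]#[CH:6].C[S:9][OH:8]>>CCOC(=O)C(C)(C)/[CH:2]=[CH:6]/[S@:9](C)=[O:8]`. As drawn, from left to right, this step is a syn addition of a sulfenic acid to an alkyne over five centres, giving the vinyl sulfoxide. The alkyne is terminal: C6 carries one hydrogen and is triple-bonded to C2. C2 is attached to a quaternary carbon that bears two methyl groups and the ethyl ester group. The sulfenic acid carries a methyl group on S9, and S9 is joined to O8, which bears H8. At the open end of the alkyne, C6-S9 forms. At the substituted end, C2-H8 forms, and O8-H8 breaks. The triple bond C2-C6 becomes a double bond, and the single bond O8-S9 becomes a double bond. In the product, C6 bears sulfur and its own hydrogen, and C2 bears the former H8 and the quaternary carbon. S9, drawn as a stereocentre, carries the methyl group, C6 and O8, now the sulfoxide oxygen.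

Harmonic frequencies, geometries and energies all come from B3LYP-D3(BJ)/def2-SVP, gas phase; both barriers are heights above the separated molecules; throughout this class two molecules meet at the saddle point. The energy that vibrations keep at absolute zero, the zero-point energy, differs between starting point and saddle point: that difference is added to the electronic barrier. This step has an electronic barrier of 7.3 kcal/mol; with zero-point energy it stands at 5.9 kcal/mol: a correction of -1.4 kcal/mol. Four in five corrections among 338 counted steps of this class fall between -1.6 kcal/mol and -0.7 kcal/mol; the median is -1.3 kcal/mol; the step told here lies inside that range. On a further step of the class take 1.3 kcal/mol off the electronic barrier and keep a margin of 0.6 kcal/mol: that held in at least four of five counted steps. 7.3 kcal/mol less 1.3 kcal/mol leaves 6.0 kcal/mol; computed: 5.9 kcal/mol; the gap, 0.1 kcal/mol, lies inside the margin.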